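Question: for the step `[H]/[N:7]=[CH:4]\N.O[C:5]1([OH:9])C[CH2:2]1>>N[CH:4]([NH2:7])[CH2:2]C[C:5](O)=[O:9]`, how high is the barrier at each of three levels of theory when all of them use the same optimised structures?

Answer. C4-C2 and N7-H9 are the new bonds. C2-C5 and O9-H9 break. C5-O9 rises to a double bond, and C4-N7 drops to a single bond. The reactants are the amidine `[H]/[N:7]=[CH:4]\N`, whose imine nitrogen is N7 and whose carbon is C4, and the geminal diol `O[C:5]1([OH:9])C[CH2:2]1`, a ring of three carbon atoms in which C5 bears both hydroxyl groups. With the loss of C2-C5 the small ring opens, C5 becomes the carbon of a carboxylic acid group, and the freed methylene carbon C2 is joined to C4. The hydrogen H9 passes from O9 to N7. The product is the open chain `N[CH:4]([NH2:7])[CH2:2]C[C:5](=[O:9])O`. At the saddle point the reacting atoms H9, O9, C5, C2, C4 and N7 form a ring of six atoms.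

What does it cost to reach this saddle point, and how does the answer depend on the level named with it? The convention comes before any energy: the level is B3LYP-D3(BJ)/def2-SVP in the gas phase and the energies are given in electronic energy, unless something else is named; a barrier is counted from the separated molecules. The other two levels enter as single points on the structures found at the geometry's own level. In the calculation, on the geometries optimised at B3LYP-D3(BJ)/def2-SVP, the saddle point's and those of the minima on both sides, the barrier in electronic energy above the separated molecules in the gas phase comes to 11.2 kcal/mol at B3LYP-D3(BJ)/def2-SVP, 17.0 kcal/mol at B3LYP/def2-SVP and 20.4 kcal/mol at ωB97M-V/def2-TZVP.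

Now the shifts, with the levels taken in the same order. For the level that shares the basis set of the geometry's own, set against B3LYP-D3(BJ)/def2-SVP, B3LYP/def2-SVP//B3LYP-D3(BJ)/def2-SVP raises the barrier, counted from the separated molecules, by 5.8 kcal/mol, both in electronic energy in the gas phase. For the remaining level, set against B3LYP-D3(BJ)/def2-SVP, ωB97M-V/def2-TZVP//B3LYP-D3(BJ)/def2-SVP raises the barrier, counted from the separated molecules, by 9.2 kcal/mol, both in electronic energy in the gas phase.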